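Which end of this partner bonds to which carbon of the alkene, and what does each pairing come to at its transition state?

Start with what is drawn. The two molecules are `C[C:3]#[N+:4][CH2-:8]` and `COC(=O)O[CH:6]=[C:7](C)C`. In the smaller one, C3 carries a methyl group and is tied to N4 by a triple bond. N4 carries the methylene carbon C8, and the formal charges sit on these two atoms: positive on N4, negative on C8. In the other molecule, C6 carries one hydrogen and the carbonate oxygen, while its neighbour C7 carries two methyl groups. C6 and C7 are joined by a double bond.

Two carbons at each end means two ways to join them. The methyl-bearing carbon named in both paths is C3. On the path called methyl-bearing carbon at unsubstituted carbon, C3 bonds to C6 and C8 bonds to C7: `C[C:3]#[N+:4][CH2-:8].COC(=O)O[CH:6]=[C:7](C)C>>COC(=O)O[C@@H:6]1[C:3](C)=[N:4][CH2:8][C:7]1(C)C`. On the path called methyl-bearing carbon at substituted carbon, C3 bonds to C7 and C8 bonds to C6: `C[C:3]#[N+:4][CH2-:8].COC(=O)O[CH:6]=[C:7](C)C>>COC(=O)O[C@H:6]1[CH2:8][N:4]=[C:3](C)[C:7]1(C)C`. Each path forms two bonds, and on each the double bond between C6 and C7 drops to a single bond and the triple bond between C3 and N4 drops to a double bond. The products are `COC(=O)O[C@@H]1C(C)=NCC1(C)C` and `COC(=O)O[C@H]1CN=C(C)C1(C)C`, and each holds a five-membered ring.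

The forecaster reasoned that C8 would be the nucleophilic end and that C3 would be the electrophilic end, which is probably mistaken, since in a simple nitrile ylide the nucleophilic end is usually the nitrile carbon, here C3. It reasoned that the carbonate oxygen would push electron density onto C7, which would leave C6 as the electrophilic carbon. From its premises, the forecaster argued that the matched pairing would bring C7 to C3 and C6 to C8. On that view, the other pairing should set a nucleophile against a nucleophile and an electrophile against an electrophile, and that mismatch should raise the barrier. The forecaster thought that the two methyl groups on C7 would count against the matched path, but it judged that this cost would weigh less than a reversed polarity at both new bonds. The forecaster expected that the methyl-bearing carbon at substituted carbon path would have the lower barrier.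

Here the level is ωB97M-V/def2-TZVP//B3LYP-D3(BJ)/def2-SVP in the gas phase, energies are told in electronic energy and a barrier is measured from the separated molecules, save where something else is named. On the two barriers, the blind forecast that the methyl-bearing carbon at substituted carbon path would have the lower barrier does not hold: the barrier in electronic energy above the separated molecules at ωB97M-V/def2-TZVP//B3LYP-D3(BJ)/def2-SVP in the gas phase on the methyl-bearing carbon at unsubstituted carbon path, 9.1 kcal/mol, and that on the methyl-bearing carbon at substituted carbon path, 9.2 kcal/mol, are about the same.

Next come the bonds themselves, and by bond order is meant the Wiberg bond order in the IAO basis, by charge the IAO charge, at B3LYP-D3(BJ)/def2-SVP. How far have the new bonds come at each saddle point? C3-C6 has covered 25% of the way to its product bond order at the transition state of the methyl-bearing carbon at unsubstituted carbon path, and C8-C7 has covered 25% of the way to its product bond order. C3-C6 and C8-C7 are about equally far along at the transition state of the methyl-bearing carbon at unsubstituted carbon path. Over on the partner path, C3-C7 has covered 24% of the way to its product bond order at the transition state of the methyl-bearing carbon at substituted carbon path, and C8-C6 has covered 24% of the way to its product bond order. For that pair of bonds, at the transition state of the methyl-bearing carbon at substituted carbon path, C8-C6 and C3-C7 are about equally far along. As for where the saddle points sit, the transition state is early in both paths.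

Now set the two paths side by side. The barrier in electronic energy above the separated molecules at ωB97M-V/def2-TZVP//B3LYP-D3(BJ)/def2-SVP in the gas phase of the methyl-bearing carbon at substituted carbon path and that of the methyl-bearing carbon at unsubstituted carbon path lie 0.1 kcal/mol apart, which counts as about the same. The methyl-bearing carbon at unsubstituted carbon path and the methyl-bearing carbon at substituted carbon path lie too close to name a winner.

What about the atoms of the dipole? The two paths are about the same in the charge on C3 and the charge on C8, all at the transition state. The alkene carbons show 0.00 e on C6 at the transition state of the methyl-bearing carbon at unsubstituted carbon path and -0.02 e on C7. The partner path shows 0.00 e on C7 at the transition state of the methyl-bearing carbon at substituted carbon path and -0.02 e on C6.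

Then the two rings. The reaction energy in electronic energy between the separate, relaxed molecules of the two sides at ωB97M-V/def2-TZVP//B3LYP-D3(BJ)/def2-SVP in the gas phase on the methyl-bearing carbon at unsubstituted carbon path, -76.8 kcal/mol, and that on the methyl-bearing carbon at substituted carbon path, -77.1 kcal/mol, are about the same.

One more look at the barriers: the barrier in electronic energy above the separated molecules at B3LYP-D3(BJ)/def2-SVP in the gas phase on the methyl-bearing carbon at unsubstituted carbon path, 5.8 kcal/mol, and that on the methyl-bearing carbon at substituted carbon path, 6.3 kcal/mol, are about the same.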